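`Cl/[CH:9]=[CH:7]/[CH:1]=[CH2:2].C[N:5]=[O:3]`

One position varies here: the group on C9. Twelve groups are tried there: chloro, 2-furyl, methyl, ethylthio, nitro, bromo, acetoxy, methoxy, cyclopropyl, hydrogen, methylthio and 2-thienyl. I draw one member out in full and work from that: `Cl/[CH:9]=[CH:7]/[CH:1]=[CH2:2].C[N:5]=[O:3]>>C[N:5]1[CH2:2][CH:1]=[CH:7][C@@H:9](Cl)[O:3]1`.

The diene is `[CH2:2]=[CH:1]/[CH:7]=[CH:9]/Cl`, the other molecule is `C[N:5]=[O:3]`, and the product is `C[N:5]1[CH2:2][CH:1]=[CH:7][C@@H:9](Cl)[O:3]1`. I read the bonds off. C2 and C9 are the two ends of the diene chain. N5 and O3 are the two reacting atoms of the other molecule. Two bonds form: C2-N5 and C9-O3. The reacting atoms make a ring of six atoms at the transition state: C2, C1, C7, C9, O3 and N5. C1-C7 rises to a double bond. C2-C1 drops to a single bond, C7-C9 drops to a single bond, and N5-O3 drops to a single bond. All of that is shared by the twelve members. The methyl group on N5 stays the same too.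

Where does the difference sit? The group is bonded directly to C9, one of the two carbons that take a new bond. C2 carries no group in any member. In the product the group stands on the ring carbon bonded to O3. The hydrogen member is `[CH2:2]=[CH:1][CH:7]=[CH2:9]`, with C9 a plain methylene end.

I sort the rest by the atom bonded to C9. Chloro and bromo put a halogen there. Methoxy and acetoxy put an oxygen there, and in acetoxy that oxygen also carries a carbonyl carbon. Methylthio and ethylthio put a sulfur there, and they differ by one carbon in the chain on sulfur. Nitro puts a formally positive nitrogen there. Methyl, cyclopropyl, 2-furyl and 2-thienyl put a carbon there. Cyclopropyl is a ring of three atoms, and 2-furyl and 2-thienyl are rings of five atoms.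

Three questions stand open for me. How high is the climb for each group? How far have the new bonds come at the transition state? Which quantity goes along with the climb?

I take the climb now. I fix the convention: energies are given in electronic energy at ωB97M-V/def2-TZVP//B3LYP-D3(BJ)/def2-SVP in the gas phase, unless something else is named, and a barrier is counted from the separated molecules. I read the members in pairs. In the calculation, I start with a halogen and a ring: the barrier in electronic energy above the separated molecules at ωB97M-V/def2-TZVP//B3LYP-D3(BJ)/def2-SVP in the gas phase for the chloro member, 13.2 kcal/mol, and that for the 2-furyl member, 12.3 kcal/mol, are about the same. Next come a sulfur group and a carbon group: the barrier in electronic energy above the separated molecules at ωB97M-V/def2-TZVP//B3LYP-D3(BJ)/def2-SVP in the gas phase for the ethylthio member, 11.3 kcal/mol, is lower than that for the methyl member, 13.0 kcal/mol. Then the nitrogen group meets the other halogen: the barrier in electronic energy above the separated molecules at ωB97M-V/def2-TZVP//B3LYP-D3(BJ)/def2-SVP in the gas phase for the nitro member, 12.1 kcal/mol, is lower than that for the bromo member, 13.2 kcal/mol. The three-atom ring goes beside the plain diene: the barrier in electronic energy above the separated molecules at ωB97M-V/def2-TZVP//B3LYP-D3(BJ)/def2-SVP in the gas phase for the cyclopropyl member, 12.3 kcal/mol, is lower than that for the hydrogen member, 13.8 kcal/mol. The two oxygen groups stand side by side: the barrier in electronic energy above the separated molecules at ωB97M-V/def2-TZVP//B3LYP-D3(BJ)/def2-SVP in the gas phase for the acetoxy member, 12.6 kcal/mol, and that for the methoxy member, 12.3 kcal/mol, are about the same. The other sulfur group meets the other ring: the barrier in electronic energy above the separated molecules at ωB97M-V/def2-TZVP//B3LYP-D3(BJ)/def2-SVP in the gas phase for the methylthio member, 11.5 kcal/mol, and that for the 2-thienyl member, 12.3 kcal/mol, are about the same. The twelve members span a range of 2.5 kcal/mol between the lowest and the highest value of the barrier in electronic energy above the separated molecules at ωB97M-V/def2-TZVP//B3LYP-D3(BJ)/def2-SVP in the gas phase in the series.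

Now the second question. For this, the bond orders are of Wiberg's kind, in the IAO basis and the charges are IAO charges, at B3LYP-D3(BJ)/def2-SVP. The calculation says that the transition state is early in all twelve members. I take the hydrogen member as my reference. On average the two forming bonds stand at 29% of their change in bond order at the transition state of the hydrogen member, and at the transition state of the hydrogen member, C2-N5 is further along than C9-O3. How even is that? The optimised structure has a synchronicity of 0.49 at the transition state of the hydrogen member.

I turn to the group with the formally positive nitrogen. On average the two forming bonds stand at 25% of their change in bond order at the transition state of the nitro member, and at the transition state of the nitro member, C2-N5 is further along than C9-O3. That structure has a synchronicity of 0.37 at the transition state of the nitro member.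

Now one length, at the carbon that bears the group. I go family by family. The halogens give C9-O3 at 2.61 Å at the transition state of the chloro member and C9-O3 at 2.60 Å at the transition state of the bromo member. The oxygen groups give C9-O3 at 2.52 Å at the transition state of the methoxy member and C9-O3 at 2.53 Å at the transition state of the acetoxy member. The sulfur groups give C9-O3 at 2.60 Å at the transition state of the methylthio member and C9-O3 at 2.65 Å at the transition state of the ethylthio member. The saturated carbon groups give C9-O3 at 2.54 Å at the transition state of the methyl member and C9-O3 at 2.58 Å at the transition state of the cyclopropyl member. The rings of five atoms give C9-O3 at 2.65 Å at the transition state of the 2-furyl member and C9-O3 at 2.64 Å at the transition state of the 2-thienyl member. The remaining two give C9-O3 at 2.68 Å at the transition state of the nitro member and C9-O3 at 2.60 Å at the transition state of the hydrogen member.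

Does the C9-O3 distance at the transition state go along with the barrier?

Among the twelve members, in twelve of the fourteen pairs that differ in both, the lower barrier in electronic energy above the separated molecules at ωB97M-V/def2-TZVP//B3LYP-D3(BJ)/def2-SVP in the gas phase goes with the longer C9-O3 distance at the transition state, in the other two with the shorter; in four further pairs the barrier differs though that distance does not.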